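Student: The same acyl carbodiimide gives two imine products by the same four-atom shift; what separates the two barriers?

Look at the reactant as drawn, `C#[C:4][C:5](=O)[N:6]=[C:2]=N`. The carbonyl carbon C5 bears an oxygen, the ethynyl carbon C4 and the nitrogen N6. N6 is bonded on its other side to C2, and C2 carries a terminal nitrogen with one hydrogen. In both products C4 sits on C2: C2-C4 forms and C5-C4 breaks. C5 keeps its oxygen and N6 and is drawn as an isocyanate carbon. The reacting atoms C4, C5, N6 and C2 form a ring of four atoms at each saddle point. The fork lies only in the geometry drawn at the new imine double bond: channel 2 gives `[H]/N=C(\C#C)N=C=O`, channel 1 gives `[H]/N=C(/C#C)N=C=O`.

A forecaster who saw only the structures reasoned that any difference should come from the terminal nitrogen alone. In the forecaster's view the hydrogen in channel 1 would lie on the side of N6. It reasoned that the lone pair of the terminal nitrogen would then be directed away from the lone pair on N6, and that the hydrogen could sit near that lone pair in a mildly attractive arrangement. For channel 2 it pictured the two nitrogen lone pairs on the same side, with the hydrogen expected to lie over the migrating ethynyl carbon. The forecaster expected that channel 1 would have the lower barrier, and the gap was expected to be small.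

Now the saddle points, one picture each. For channel 2 the calculation gives lengths of 1.83 Å for C2-C4 and 1.77 Å for C5-C4 at the transition state of channel 2. For channel 1 it gives lengths of 1.80 Å for C2-C4 and 1.70 Å for C5-C4 at the transition state of channel 1. A word on terms comes next: by bond order is meant the Wiberg bond order in the IAO basis, by charge the IAO charge, at B3LYP-D3(BJ)/def2-SVP on the data set's geometries. On the two changing bonds: C5-C4 and C2-C4 are about equally far along at the transition state of channel 2. On the position of each saddle point between its two sides: the transition state is central in both channels.

Then the energies, with the convention stated once: what follows is electronic energy at B3LYP-D3/TZVP in the gas phase wherever nothing else is named, with each barrier counted from the reactant as the data set optimised it on its own. The energies are the RGD1 data set's own, at B3LYP-D3/TZVP; the set assigned each saddle point to its reaction with a trained classifier and reports no path followed from any of them at a DFT level; bond orders and charges are ours, at B3LYP-D3(BJ)/def2-SVP on the data set's geometries. On the two sides of the reaction the calculation finds that the reaction energy in electronic energy at B3LYP-D3/TZVP in the gas phase (between the molecules of the two sides, each as the data set optimised it on its own) on channel 1, -9.3 kcal/mol, and that on channel 2, -9.3 kcal/mol, are about the same. For the barriers it finds that the barrier in electronic energy at B3LYP-D3/TZVP in the gas phase (above the reactant as the data set optimised it on its own) of channel 2 lies 4.1 kcal/mol below that of channel 1. As to the verdict between them, channel 2 is favoured over channel 1, of the channels that the data set holds from this reactant. On the two barriers side by side: the blind forecast that channel 1 would have the lower barrier does not hold: the barrier in electronic energy at B3LYP-D3/TZVP in the gas phase (above the reactant as the data set optimised it on its own) on channel 1, 53.1 kcal/mol, is higher than that on channel 2, 49.0 kcal/mol. On the size of the gap: the blind forecast of 1.5 kcal/mol for the gap by which channel 1 would lie below the other, both barriers taken in electronic energy at B3LYP-D3/TZVP in the gas phase (above the reactant as the data set optimised it on its own), came out 5.6 kcal/mol too large.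

What distinguishes the two saddle points? On the charges, the calculation finds that the two channels are about the same in the charge on C5 and the charge on C2, all at the transition state. On the migrating carbon, the charge on C4 at the transition state of channel 1, -0.17 e, is more positive than that at the transition state of channel 2, -0.21 e. On the breaking bond, C5-C4 at the transition state of channel 2, 1.77 Å, is longer than that bond at the transition state of channel 1, 1.70 Å. Does the C5-C4 distance at the transition state go along with the barrier here? In this pair the lower barrier in electronic energy at B3LYP-D3/TZVP in the gas phase goes with the longer C5-C4 distance at the transition state.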